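`C/[CH:7]=[CH:6]/[CH2:3][SiH2:9]c1ccccc1F`

Si9-C7 forms and Si9-C3 breaks in this step, while C3-C6 rises to a double bond and C6-C7 drops to a single bond. The whole change is drawn as `C/[CH:7]=[CH:6]/[CH2:3][SiH2:9]c1ccccc1F>>C[C@H:7]([CH:6]=[CH2:3])[SiH2:9]c1ccccc1F`. The reactant is `C/C=C/C[SiH2]c1ccccc1F`, with its reacting atoms labelled in `C/[CH:7]=[CH:6]/[CH2:3][SiH2:9]c1ccccc1F`. Its silicon atom, Si9, carries two hydrogens, a fluorinated benzene ring and the methylene carbon C3. The fluorine stands on the ring carbon adjacent to the one bonded to silicon, in the ortho position. C3 carries two hydrogens and is bonded to C6. C6 and C7 are the two alkene carbons of the reactant, each with one hydrogen, and the double bond between them is drawn with the E geometry. C7 also bears a methyl group, the one carbon of the chain that has no label. C3, C6 and C7 thus make up a three-carbon unit, with silicon at its C3 end and methyl at its C7 end. The product is `C=C[C@@H](C)[SiH2]c1ccccc1F`, labelled `C[C@H:7]([CH:6]=[CH2:3])[SiH2:9]c1ccccc1F`. Silicon now stands at the other end of the same three-carbon unit. The groups on Si9 are unchanged in the product: the two hydrogens and the fluorinated ring stay on it, and the fluorine keeps its ortho place. The methyl group stays on C7, which now carries four different substituents: methyl, hydrogen, Si9 and C6. C7 is therefore a stereocentre, drawn with one defined configuration, and the reactant has none. C6 keeps one hydrogen, and C3, with its two hydrogens, is now the terminal methylene of a vinyl group on C7. The product is an isomer of the reactant. A card of this reaction's class is counted over 33 reactions that we have computed ourselves, each with a path that joins its two ends; each is, as drawn, a 1,3-silyl shift of an allylsilane; all of them start from an (E)- or (Z)-3-substituted allylsilane with three hydrogens on silicon, an (E)-3-substituted allyldimethylsilane, or an (E)-crotylsilane with two hydrogens and an aryl or tert-butyl group on silicon; of this reaction the same holds, and the card was counted without it. Energies are electronic energies at ωB97M-V/def2-TZVP//B3LYP-D3(BJ)/def2-SVP in the gas phase; a barrier counts from the minimum at the reactant end of the path. The card's median barrier, 47.1 kcal/mol, serves as the estimate for this reaction; eight of ten of the card's barriers lie between 45.4 kcal/mol and 49.9 kcal/mol. How far such an estimate carries, the members show: left out in turn and given the median of the others, they are missed by 1.8 kcal/mol on the mean; for 76% of them the estimate lies within two kcal/mol. Computed for this reaction itself, the barrier is 48.4 kcal/mol. This barrier lies inside the span in which eight of ten of the card's barriers lie. The estimate came out 1.3 kcal/mol too low, a miss about as large as the card's mean error of 1.8 kcal/mol. At the saddle point, Si9-C7: between 2.29 Å and 2.40 Å in eight of ten of the card's reactions, 2.36 Å in their median, which is the estimate, 2.30 Å in the calculation, 0.06 Å apart; Si9-C3: between 2.33 Å and 2.49 Å in eight of ten of the card's reactions, 2.37 Å in their median, which is the estimate, 2.32 Å in the calculation, 0.05 Å apart. By how far its bonds have changed, this is a central transition state.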